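On the left of `Fc1cccc([C:1]#[N+:3][N-:9][C:7](c2ccccc2)=[O:2])c1>>Fc1cccc(-[c:1]2[o:2][c:7](-c3ccccc3)[n:9][n:3]2)c1`, a phenyl ring carrying a fluorine meta to the point of attachment sits on C1, and a plain phenyl ring sits on C7.

As drawn, from left to right, this step is a ring closure of an N-acyl nitrile imine to a 1,3,4-oxadiazole.

In the open-chain reactant `[O:2]=[C:7]([N-:9][N+:3]#[C:1]c1cccc(F)c1)c1ccccc1`, C1 carries that fluorinated ring and a triple bond to N3. N3 bears a formal plus charge and is also bonded to N9, which bears a formal minus charge. N9 is bonded to C7, the carbon of a carbonyl group, and O2 is the oxygen of that group. Neither C1 nor C7 has a hydrogen on it. The two formal charges sit on neighbouring nitrogens, and the molecule as a whole is neutral.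

A new bond, C1-O2, joins the two ends of this chain and closes a ring of five atoms in the product `Fc1cccc(-[c:1]2[n:3][n:9][c:7](-c3ccccc3)[o:2]2)c1`. The drawing changes at three further bonds. C7-O2 drops to a single bond. N9-C7 rises to a double bond. C1-N3, a triple bond in the reactant, is a double bond in the product, with the ring written in alternating single and double bonds. The product carries no formal charges. O2 stands in the ring between C1 and C7, and N3 and N9 make up the side of the ring opposite O2.

The structures are the gas-phase ones throughout, and a solvent model is laid on them in single-point calculations; barriers are told in electronic energy, at B3LYP-D3(BJ)/def2-SVP; each barrier stands above the reactant at its lowest located minimum.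

The barrier of this step is 6.5 kcal/mol in the gas phase, 8.2 kcal/mol in a conductor-like polarizable continuum model of acetonitrile: the change of medium shifts the barrier by +1.7 kcal/mol.

In the class as counted, 134 steps, the median shift of the barrier is +1.5 kcal/mol; eight of ten lie between +0.6 kcal/mol and +1.9 kcal/mol; this step belongs to those counted and lies within that span.

With a further step of the class in view, the estimate of the barrier in the conductor-like model of acetonitrile is the value in the gas phase plus 1.5 kcal/mol, in most cases within 0.9 kcal/mol, the farthest that the span runs from its median; the margin tells how well the one medium's barrier can stand in for the other's, nothing on the continuum model's accuracy; more than half of the median shift is margin here (0.9 kcal/mol of 1.5 kcal/mol): the direction carries to a further step, the size much less so.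

Carried out on this step, the rule gives 6.5 kcal/mol plus 1.5 kcal/mol, that is 8.0 kcal/mol; computed in the conductor-like model of acetonitrile, the barrier is 8.2 kcal/mol; the two lie 0.2 kcal/mol apart, inside the margin; the barrier in the gas phase, left as it is, lies 1.7 kcal/mol from the value computed in the conductor-like model of acetonitrile.

How often such an estimate holds was counted on some computed cases of the class; for further cases it may hold less often.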